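The question is this: when the two molecules below join, how high is the barrier of each of the two possible orientations, and in what do the two transition states differ?

Both paths begin from the same pair, `O=C1CC[N+:1](=[CH2:5])[N-:4]1` and `C1CC1[C:6]#[CH:8]`. The first molecule is a five-membered ring with a carbonyl group and two adjacent ring nitrogens. In it, N1 bears the positive charge and a double bond to the methylene carbon C5, while N4 bears the negative charge and stands next to the carbonyl carbon. The second molecule has a terminal triple bond: C6 carries the cyclopropyl ring and C8 carries a hydrogen. On both paths C5 and N4 are the two ends that reach for the triple bond, and each path forms two new bonds in one step. In the same step, C5-N1 drops to a single bond, and the triple bond ends as a double bond. Each product holds two five-membered rings that share a nitrogen-nitrogen bond.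

The paths part over which end goes to which alkyne carbon. One runs `O=C1CC[N+:1](=[CH2:5])[N-:4]1.C1CC1[C:6]#[CH:8]>>O=C1CC[N:1]2[CH2:5][CH:8]=[C:6](C3CC3)[N:4]12`: C5-C8 and N4-C6 form, and the product is `O=C1CCN2CC=C(C3CC3)N12`. The other runs `O=C1CC[N+:1](=[CH2:5])[N-:4]1.C1CC1[C:6]#[CH:8]>>O=C1CC[N:1]2[CH2:5][C:6](C3CC3)=[CH:8][N:4]12`: C5-C6 and N4-C8 form, and the product is `O=C1CCN2CC(C3CC3)=CN12`. The cyclopropyl-bearing carbon therefore ends up bonded to nitrogen in one product and to carbon in the other.

Three things are open. How far have the new bonds come at each saddle point? How high is each barrier? And what separates the two saddle points?

Take the path that joins C6 to N4. Its optimised saddle structure has C5-C8 at 2.13 Å and N4-C6 at 2.42 Å at the transition state of the substituted carbon at nitrogen path. For the progress of these bonds, the bond orders are of Wiberg's kind, in the IAO basis, at B3LYP-D3(BJ)/def2-SVP. On this path, on average the two forming bonds stand at 28% of their change in bond order at the transition state of the substituted carbon at nitrogen path.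

Now take the path that joins C6 to C5. Here the optimised saddle structure has C5-C6 at 2.21 Å and N4-C8 at 2.23 Å at the transition state of the substituted carbon at carbon path. In terms of bond order, on average the two forming bonds stand at 29% of their change in bond order.

Next come the energies. For these, the setting, unless another is named: electronic energy, ωB97M-V/def2-TZVP//B3LYP-D3(BJ)/def2-SVP, the gas phase, with a barrier measured from the separated molecules. Setting the two barriers side by side, from the substituted carbon at nitrogen path to the substituted carbon at carbon path the barrier in electronic energy above the separated molecules at ωB97M-V/def2-TZVP//B3LYP-D3(BJ)/def2-SVP in the gas phase goes up by 3.0 kcal/mol, from 8.3 kcal/mol to 11.3 kcal/mol. The verdict on the two orientations is then this: the substituted carbon at nitrogen path is favoured over the substituted carbon at carbon path, of the paths computed.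

What about the two products? In the calculation, the reaction energy in electronic energy between the separate, relaxed molecules of the two sides at ωB97M-V/def2-TZVP//B3LYP-D3(BJ)/def2-SVP in the gas phase on the substituted carbon at nitrogen path, -58.9 kcal/mol, and that on the substituted carbon at carbon path, -58.2 kcal/mol, are about the same.

The saddle points remain. Where do they stand along their paths? Here the transition state is early in both paths. How much of the bond change has been made at each? For this quantity, the mean share of their change in bond order that the two forming bonds have made at the transition state of the substituted carbon at nitrogen path, 28%, and that at the transition state of the substituted carbon at carbon path, 29%, are about the same. How evenly do the two new bonds share that change? On this question, the synchronicity at the transition state of the substituted carbon at nitrogen path, 0.69, is smaller than that at the transition state of the substituted carbon at carbon path, 0.88. Which new bond has come further on the path that joins C6 to N4? The optimised structure answers with a plain fact: C5-C8 is further along than N4-C6 at the transition state of the substituted carbon at nitrogen path.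

A second pair of barriers belongs beside the first, and the barrier in electronic energy above the separated molecules at B3LYP-D3(BJ)/def2-SVP in the gas phase on the substituted carbon at nitrogen path, 3.4 kcal/mol, is lower than that on the substituted carbon at carbon path, 7.4 kcal/mol.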